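Which bonds have to be made and broken in `O=[N+]([O-])c1ccc([C:1]#[N+:9][CH-:6]/[CH:7]=[CH:2]\[CH3:3])cc1>>O=[N+]([O-])c1ccc(/[CH:1]=[N:9]/[CH:6]=[CH:7]\[CH:2]=[CH2:3])cc1`? The step drawn here, read from left to right, is a [1,6] shift of hydrogen from a methyl group, cis to the dipole on the far carbon of the vinyl group, to the nitrile carbon of a C-vinyl nitrile ylide, giving a 2-azatriene. H3-C1 forms and H3-C3 breaks, and H3 is the one atom that changes its partner.

What joins the two carbons in the reactant? A chain of six atoms runs C1, N9, C6, C7, C2, C3. As drawn, C1 is triple-bonded to N9, N9 is singly bonded to C6, C6 is singly bonded to C7, C7 is doubly bonded to C2, and C2 is singly bonded to C3.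

Where do the formal charges of the chain stand? N9 carries the plus charge, and C6, a carbon with one hydrogen, carries the minus charge.

What sits at the two reacting carbons? C3 is the carbon of a methyl group, with H3 as one of its three hydrogens. C1 carries no hydrogen in the reactant; its substituent is a benzene ring with a nitro group in the para position.

What is new in the product? H3-C1 is the new bond: C1 now bears the former H3 and the ring, and N9-C1 drops from a triple to a double bond. C7-C6 rises to a double bond, C2-C7 drops to a single bond, and C3-C2 rises to a double bond. C3 is now a methylene end with two hydrogens, and the formal charges on N9 and C6 are gone.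

The geometries come from B3LYP-D3(BJ)/def2-SVP; the barriers, electronic energies in the gas phase, count from the reactant at its lowest located minimum. +1.0 kcal/mol: by so much this step's barrier moves from B3LYP-D3(BJ)/def2-SVP, 12.3 kcal/mol, to ωB97M-V/def2-TZVP, 13.3 kcal/mol. For that change the class's median is +2.8 kcal/mol over 166 steps computed alike; eight of ten lie between +2.0 kcal/mol and +3.6 kcal/mol; this step lies under the lower end of that span. The ωB97M-V/def2-TZVP barrier of a next step computed alike is estimated from its B3LYP-D3(BJ)/def2-SVP barrier by adding the class's median, and 0.8 kcal/mol is the allowance: eight of ten or more of the steps counted came within the allowance. With nothing added this step's barriers at B3LYP-D3(BJ)/def2-SVP and at ωB97M-V/def2-TZVP lie 1.0 kcal/mol apart; the median puts the sum at 15.1 kcal/mol, a distance of 1.8 kcal/mol: outside the allowance; for this one step adding the median widens the miss. This step belongs to the 166 steps counted.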